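What does this step cost, and what does its transition state look like: `COC(=O)[C:8]#[N+:2][N-:3]C.C[C:4]#[C:9]C(F)(F)F>>COC(=O)[c:8]1[n:2][n:3](C)[c:4](C)[c:9]1C(F)(F)F`?

The forecaster reasoned at once that this step would be strongly exothermic and that its transition state should sit on the reactant side of the path, with both new bonds still long. That is the picture of an early transition state, and it is where we begin.

Let us first read the drawing with care. The step drawn here, read from left to right, is a 1,3-dipolar cycloaddition of a nitrile imine to an alkyne. Partner A is `C[N-:3][N+:2]#[C:8]C(=O)OC`, which bears N2, N3 and C8, and partner B is `C[C:4]#[C:9]C(F)(F)F`, which bears C4 and C9. In the drawing, C8 carries the ester group and N3 carries a methyl group. On the other side, C9 carries the trifluoromethyl group and C4 carries a methyl group. Two new bonds must form, C8-C9 and N3-C4, and they close a five-membered ring.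

Now return to the forecast, starting with the lengths. The forecaster reasoned that the trifluoromethyl group would pull density away from C9 and make it the electrophilic end of the triple bond, which is probably mistaken, since such a group usually makes the far carbon, here C4, the electrophilic end. It expected the methyl group to leave C4 comparatively rich in electrons, which is probably mistaken too, since that group tends to push π density towards C9. The forecaster argued that C8 would be the softer end of its partner, with the larger orbital coefficient. The forecaster concluded that C8-C9 should be noticeably shorter than N3-C4 at the transition state.

For the barrier, the forecaster reasoned that the ester group and the trifluoromethyl group would weaken the orbital match between the partners. It expected the methyl group on C4 to add some resistance at the nitrogen end. The forecaster judged the barrier from those two points.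

Let us take the calculation one point at a time, beginning with energies. Unless something else is named, an energy here is a free energy (harmonic, 1 M) at ωB97M-V/def2-TZVP on geometries from B3LYP-D3(BJ)/def2-SVP in the gas phase and a barrier is counted from the complex of the two partners.

Start with what the partners pay to reach the saddle point. The electronic distortion energy of partner B at B3LYP-D3(BJ)/def2-SVP in the gas phase, 7.7 kcal/mol, is smaller than that of partner A, 9.0 kcal/mol. Against that stands an electronic interaction energy of -14.3 kcal/mol between the two distorted partners at the transition state at B3LYP-D3(BJ)/def2-SVP in the gas phase. For the frontier orbitals, the gap from the HOMO of partner B to the LUMO of partner A at B3LYP-D3(BJ)/def2-SVP, 6.9 eV, is larger than the gap from the HOMO of partner A to the LUMO of partner B at B3LYP-D3(BJ)/def2-SVP, 6.6 eV.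

Now comes the barrier that you asked about. The barrier in free energy (harmonic, 1 M) above the complex of the two partners in the gas phase, always with the saddle point and the minima on both sides as optimised at B3LYP-D3(BJ)/def2-SVP, comes to 14.1 kcal/mol at B3LYP-D3(BJ)/def2-SVP, 13.2 kcal/mol at B3LYP-D3(BJ)/6-31G(d), 16.4 kcal/mol at M06-2X/def2-TZVP, 13.8 kcal/mol at PBE0-D3(BJ)/def2-TZVP and 15.3 kcal/mol at ωB97M-V/def2-TZVP. The blind forecast of 19.0 kcal/mol for the barrier in free energy (harmonic, 1 M) above the complex of the two partners at ωB97M-V/def2-TZVP//B3LYP-D3(BJ)/def2-SVP in the gas phase turned out 3.7 kcal/mol too high. The reaction as a whole comes with a -101.8 kcal/mol reaction energy between the minima at the two ends of the path, in free energy (harmonic, 1 M) at ωB97M-V/def2-TZVP//B3LYP-D3(BJ)/def2-SVP in the gas phase.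

Next, look at the geometry of the saddle point, one new bond at a time. The optimised structure has C8-C9 at 2.34 Å at the transition state. The forecast of 2.20 Å for C8-C9 turned out 0.14 Å too short, which counts as a hit. The nitrogen end appears with N3-C4 at 2.47 Å. The forecast of 2.50 Å for N3-C4 turned out 0.03 Å too long, which counts as a hit. For scale, the finished ring has C8-C9 at 1.43 Å at the product end of the path and N3-C4 at 1.37 Å.

One more convention comes in now: by bond order is meant the Wiberg bond order in the IAO basis, by charge the IAO charge, at B3LYP-D3(BJ)/def2-SVP. The two forming bonds show a bond order of 0.20 for C8-C9 at the transition state and a bond order of 0.17 for N3-C4. The three ring bonds that the partners bring with them stand at a bond order of 1.51 for N2-N3, a bond order of 2.06 for C8-N2 and a bond order of 2.55 for C9-C4. C8-C9 has made 16% of its change in bond order, and N3-C4 has made 14% of its change in bond order. On average the two forming bonds stand at 15% of their change in bond order, with a synchronicity of 0.92 at the transition state. Between the partners, partner A has given up 0.07 e of charge at the transition state, and partner B has taken up 0.07 e of charge at the transition state. The path has a single stage.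

So where on the path does this saddle point stand? The blind forecast that the transition state would be early holds: this is an early transition state.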